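The groups on and next to the reacting atoms can be read straight off the reaction as drawn, `N#Cc1cccc([C:2]2=[CH:11][CH2:7][CH:9]=[CH:4][CH2:5]2)c1>>N#Cc1cccc(-[c:2]2[cH:11][cH:7][cH:9][cH:4][cH:5]2)c1.[H][H]`. As drawn, from left to right, this step is a loss of dihydrogen from a cyclohexa-1,4-diene to an arene.

The ring of the reactant has six carbons, in the drawn order C2, C11, C7, C9, C4 and C5, and it closes from C5 back to C2. Its two double bonds are C11-C2 and C4-C9. C7 and C5 are the two methylene carbons of this ring, with two ring atoms between them in either direction. Each holds two hydrogens, and the ones that leave are H7 on C7 and H5 on C5. C11, C9 and C4 each carry one hydrogen.

C2 is the one ring carbon with a substituent: a phenyl ring that has a cyano group meta to the point of attachment. The neighbours of C5 are C2 and C4, so the substituted carbon stands directly next to one of the two carbons that give up hydrogen. The neighbours of C7 are C11 and C9, both carrying hydrogen, and the substituted carbon lies two bonds from C7. The cyano group sits on the outer ring, and that ring is drawn alike on both sides of the reaction.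

One bond forms and two break. H7-H5 forms, joining two hydrogens that start on different carbons. H7-C7 breaks, and C5-H5 breaks. C7 and C5 each keep their second hydrogen.

The remaining changes lie within the ring. C7-C11, C7-C9, C2-C5 and C5-C4, drawn single in the reactant, gain double-bond character. C11-C2 and C4-C9, drawn double in the reactant, give up part of theirs.

The products are two species. One is dihydrogen, `[H][H]`. The other is the biaryl `N#Cc1cccc(-c2ccccc2)c1`, whose former six-membered diene ring is now a benzene ring joined to the cyano-bearing phenyl ring by the same single bond as in the reactant. Every reacting atom of the step belongs to the central ring or is one of the two departing hydrogens.

A bond's progress is the share made of its change in Wiberg bond order from end to end of the path; the energies, electronic, in the gas phase, at B3LYP-D3(BJ)/def2-SVP, count from the minimum at the reactant end of the path. 46.4 kcal/mol is the barrier, -2.6 kcal/mol the reaction energy. The saddle point has H7-H5 at 1.03 Å (bond order 0.42), H7-C7 at 1.50 Å (bond order 0.46) and C5-H5 at 1.50 Å (bond order 0.46). There the three forming and breaking bonds have come 48% of their way on the mean; in its class, 45 steps computed alike, the median is 47% and eight of ten lie between 46% and 48%: this step lies at the upper edge of that span, within a point of its end. Up to a reaction energy of -3.4 kcal/mol, their median, these steps make up the more downhill half, with saddle points at a median of 46%; the other half at 48%: in this class the bonds have come less far at the saddle points of the more downhill steps; this step is of the less downhill half. Its class beside two others computed alike, in the order of their median reaction energies; each gives that median and the median of how far the bonds have come at the saddle points: a Diels-Alder reaction, 3,848 steps: -34.9 kcal/mol, 35%; a [3,3]-sigmatropic rearrangement of an allylic cyanate or thiocyanate to an isocyanate or isothiocyanate, 162 steps: -29.8 kcal/mol, 38%; this step's class, 45 steps: -3.4 kcal/mol, 47%. Eight of ten or more of the steps of this step's class keep within one point of its median; allow for as much on a next step of the class; less far the more downhill that next step is.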